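The forecaster could see the structures and the bonds that change, and it could see no number of the calculation. The reaction under discussion is `c1cc2c3c([nH]c2cc1)c1c[n:4]c2c(cccc2)c1c1c3C(=O)NC1=O.C[CH2:2][Br:9]>>c12c3c[n+:4]([CH2:2]C)c4c(cccc4)c3c3c(c2c2c([nH]1)cccc2)C(=O)NC3=O.[Br-:9]`. The drawing shows a substitution of halide by a pyridine-type ring nitrogen. In the substrate, N4 is a ring nitrogen bearing no hydrogen, and the same molecule carries an imide ring and a second ring nitrogen that bears hydrogen. In bromoethane, C2 is the methylene carbon bonded to Br9. In the products, N4 carries the ethyl group and a formal positive charge, and Br9 is a bromide anion. Two bonds change: N4-C2 forms and C2-Br9 breaks.

The forecaster reasoned that two neutral molecules would become an ion pair here. It expected relief only from the attraction between the separating ions and from the large aromatic cation. The forecaster judged that the imide group would make N4 a somewhat poorer nucleophile. It expected the indole part and the extended ring system to offset some of this. The forecaster expected the methyl group on C2 and a hydrogen near N4 to add further cost. It reasoned that joining two molecules into one should cost extra free energy on top of the electronic barrier. The forecaster expected C2-Br9 to be stretched clearly past its normal length, because substantial ionization would be needed. It expected N4-C2 to be fairly short at the transition state, though clearly longer than the bond in the product.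

A neural network potential named OrbMol v2 produced energies and geometries. The scale is gas-phase free energy (Grimme's treatment of low modes, 298 K, 1 atm), from the separated molecules, save where noted. The reactants face a barrier of 43.2 kcal/mol. The blind guess of 37.0 kcal/mol for the barrier ended up 6.2 kcal/mol too low. The path was traced from a single initial conformer.

The shape of the saddle point comes next. Its geometry has an angle N4-C2-Br9 of 163° at the transition state. GFN2-xTB yielded both the charges and the Wiberg bond orders. The structure there carries a bond order of 0.42 for N4-C2 in the transition state beside a bond order of 0.44 for C2-Br9. As for the two molecules, the substrate has given up charge at the saddle point, and the bromoethane has taken up charge at the saddle point.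

Now the lengths, beginning with the bond that breaks. The reactant side has C2-Br9 of length 1.96 Å at the path's reactant end. The saddle point has C2-Br9 measuring 2.54 Å at the saddle. The forecast of 2.55 Å for C2-Br9 ended up 0.01 Å too long. The new bond is measured against the product, which has N4-C2 of length 1.48 Å at the end of the path. The transition-state structure shows N4-C2 of length 1.94 Å at the transition state. The guess of 2.02 Å for N4-C2 proved 0.08 Å too long. The potential imitates ωB97M-V with def2-TZVPD.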